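The forecaster thought of charge separation on first seeing the structures. The reaction as drawn is `Cc1cc(C[N@H+:11](CC[C@@]2(c3ccccn3)CCOC3(CCCC3)C2)[C@@:6](Oc2ccccc2)(OC(C)(C)C)[O-:7])sc1C.c1c[nH:10][c:2](=[O:8])cc1>>[C@@:6]([OH:7])(OC(C)(C)C)(Oc1ccccc1)[N:11](Cc1sc(C)c(c1)C)CC[C@]1(CCOC2(CCCC2)C1)c1ncccc1.c1cc[n:10][c:2]([OH:8])c1`. The drawing shows a proton relay by way of 2-pyridone which converts a zwitterionic tetrahedral adduct into the neutral one. In the substrate, N11 bears H11 and a formal positive charge, and O7 bears a formal negative charge. Both are bonded to C6, which also carries a phenoxy oxygen and a tert-butoxy oxygen. In the pyridone, N10 bears H10 and O8 is doubly bonded to C2. As drawn, O7-H10 and H11-O8 form, while N11-H11 and N10-H10 break.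

The forecaster reasoned that charge separation was very costly in the gas phase. It argued that only the weak bridging contacts to the pyridone would stabilise the charges of the substrate. The forecaster judged the ammonium centre unusually acidic because C6 carried three oxygens. The alkoxide oxygen should be a powerful base even with those groups attached. Short, strong contacts should exist at both ends of the pyridone in the reactants, so the forecaster expected a small barrier.

The forecaster pictured concerted but uneven motion of the two protons. The naked alkoxide should pull hardest, so H10 should have moved further than H11 at the transition state. That transfer would give the ring pyridonate character, which should make O8 more basic and draw H11 off N11. The forecaster expected O7-H10 to be only partly formed at the transition state. It reasoned that H11-O8 would be a longer contact than O7-H10 there. Both distances should be those of shared protons and of unfinished bonds.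

Now the barrier. A neural network potential named OrbMol v2 supplied the energies and coordinates. The measure is gas-phase electronic energy, from the minimum on the reactant side; in that minimum the molecules lie together as a single complex. The computation returns a barrier of 5.9 kcal/mol. The blind forecast of 3.0 kcal/mol for the barrier turned out 2.9 kcal/mol too low. One arrangement and conformer of the partners was followed, and a lower one is not ruled out.

Next come the distances around H10. The optimised structures have N10-H10 measuring 1.05 Å at the reactant end of the path and then N10-H10 at 1.43 Å at the transition state. The bond forming to this proton has an O7-H10 length of 1.10 Å at the saddle point. The guess of 1.22 Å for O7-H10 lay 0.12 Å too long. The finished bond shows an O7-H10 separation of 0.99 Å at the path's end.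

Bond orders are of Wiberg's kind, computed with GFN2-xTB. On that measure the proton H10 has an N10-H10 bond order of 0.28 in the transition state and an O7-H10 bond order of 0.58. The proton H11 has an N11-H11 bond order of 0.64 and an H11-O8 bond order of 0.25. Two carbon-oxygen bonds also take part, with a C6-O7 bond order of 1.10 and an O8-C2 bond order of 1.37.

The distances around H11 remain. The optimised structures have an N11-H11 separation of 1.05 Å at the path's start and then N11-H11 at 1.13 Å at the transition state. The finished bond to O8 shows an H11-O8 length of 0.99 Å at the path's product end, beside H11-O8 measuring 1.42 Å in the transition state. The forecast of 1.40 Å for H11-O8 ended up 0.02 Å too short. The potential aims to copy ωB97M-V with def2-TZVPD. To match DFT on similar steps, the energy of the saddle point was lowered by three tenths of a kcal/mol. Electronic energies contain no zero-point energy, and a hydrogen moves in this step.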